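The methoxycarbonyl member: `COC(=O)[C:8]1=[C:7](C(F)(F)F)[CH2:6][S:2](=O)(=O)[CH2:3]1>>COC(=O)[C:8]([C:7](C(F)(F)F)=[CH2:6])=[CH2:3].O=[S:2]=O`

The acetoxymethyl member: `CC(=O)OC[C:8]1=[C:7](C(F)(F)F)[CH2:6][S:2](=O)(=O)[CH2:3]1>>CC(=O)OC[C:8]([C:7](C(F)(F)F)=[CH2:6])=[CH2:3].O=[S:2]=O`

Taken from left to right as drawn, the one reaction is a cheletropic loss of sulfur dioxide from a 3-sulfolene to a diene and so is the other.

The single change between the two structures is the group on C8: methoxycarbonyl in the methoxycarbonyl member, acetoxymethyl in the acetoxymethyl member. For both reactions the left-hand side is one molecule, a five-membered ring of S2, C3, C8, C7 and C6, with two oxygens on S2 and C7-C8 drawn as a double bond. The right-hand side is two molecules: an open-chain diene with C3 and C6 as its methylene ends, and sulfur dioxide, which holds S2 and its two oxygens.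

Bonds to keep straight: C6-S2 breaks and C3-S2 breaks. C6-C7 rises to a double bond. C8-C3 rises to a double bond. C7-C8 drops to a single bond.

Now the position of the group. On the left-hand side it sits on C8, an atom whose bonds to C7 and C3 both change, next to C3 and two bonds from S2. On the right-hand side it is still on C8, now the inner diene carbon between C3 and C7. In the methoxycarbonyl member the atom bonded to C8 is the carbonyl carbon, which carries the methoxy oxygen. In the acetoxymethyl member that atom is a methylene carbon, which carries the oxygen of the acetate.

At neither level is a structure relaxed again: reactants and products stand as optimised at B3LYP-D3(BJ)/def2-SVP; gas phase and electronic energy are common to the four reaction energies; either member's reaction energy is a difference between the separate, relaxed molecules of the two sides: right-hand side less left-hand side; a difference of 1.0 kcal/mol or less is too close to call; above that, the lower reaction energy is the more negative or less positive one.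

The methoxycarbonyl member has a reaction energy of 14.0 kcal/mol at M06-2X/def2-TZVP, the acetoxymethyl member one of 15.8 kcal/mol; the difference comes to 1.8 kcal/mol, and the lower value belongs to the methoxycarbonyl member.

The methoxycarbonyl member's reaction energy at ωB97M-V/def2-TZVP amounts to 14.4 kcal/mol, the acetoxymethyl member's to 17.3 kcal/mol: a difference of 2.9 kcal/mol, and the methoxycarbonyl member lies lower.

On paper, the acetoxymethyl member's reaction forwards and the methoxycarbonyl member's backwards add up to an exchange, whose energy is the acetoxymethyl member's reaction energy less the methoxycarbonyl member's.

On going from M06-2X/def2-TZVP to ωB97M-V/def2-TZVP the reaction energy of the methoxycarbonyl member shifts by +0.4 kcal/mol, the one of the acetoxymethyl member by +1.5 kcal/mol; the difference reads +1.8 kcal/mol at M06-2X/def2-TZVP and +2.9 kcal/mol at ωB97M-V/def2-TZVP and so changes by 1.1 kcal/mol.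

The count for this class covers 397 pairs built from 293 reactions: by size, reaction energies shift by 0.9 kcal/mol in the median and differences change by 0.2 kcal/mol; eight in ten differences change by no more than 0.5 kcal/mol; ranking is possible at M06-2X/def2-TZVP for 300 pairs: at ωB97M-V/def2-TZVP the ranking comes out the same in 285, opposite in none, too close to call in 15; that count includes this pair.

If a further pair from the class is to be judged, the difference at M06-2X/def2-TZVP is kept as the estimate at ωB97M-V/def2-TZVP, with 0.5 kcal/mol either way covering eight cases out of ten; in 285 of the 300 ranked pairs the lower member stays the same; for a single reaction energy the median shift is 0.9 kcal/mol, two times the difference's 0.2 kcal/mol or more; the accuracy of either level is not what these counts test.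

In this pair the difference changes by 1.1 kcal/mol, outside the rule's 0.5 kcal/mol; the ranking is the same both times: the methoxycarbonyl member lies lower at M06-2X/def2-TZVP and at ωB97M-V/def2-TZVP.

How often such an estimate holds was counted on some computed cases of the class; for further cases it may hold less often.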